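`C[NH:5][C@@H:4](C)C#N`

The reacting atoms of this step are directly bonded, with a methyl group and a cyano group on C4 and a methyl group on N5: `C[NH:5][C@@H:4](C)C#N>>C[NH2+:5][C-:4](C)C#N`. In this step, as in every member of its class, a hydrogen-nitrogen bond forms and a carbon-hydrogen bond breaks; the members are steps that start from one molecule, all from two public data sets and recomputed here. The class takes in which changing bonds share an atom and leaves out all else in a structure; in size the members go up to 9 non-hydrogen atoms. The reactant is a neutral, open-chain amino nitrile. C4 is its one stereocentre as drawn, and it carries four different substituents: H4, a methyl group, the cyano group and N5. N5 is a secondary amine nitrogen, bonded to C4, to its own methyl group and to one hydrogen. H4 is the atom common to both changing bonds, and C4 and N5, which hold H4 on the two sides of the reaction, are neighbours. C4-H4 breaks and N5-H4 forms, so one bond is lost and one is new. In the product, N5 bears two hydrogens and a formal positive charge, while C4 bears three substituents, a formal negative charge and no stereo mark. These formal charges stand on adjacent atoms and cancel, leaving the product neutral overall. Gas phase, electronic energies, barriers from the minimum at the reactant end of the path; the geometries come from B3LYP-D3(BJ)/def2-SVP. 69.4 kcal/mol at B3LYP-D3(BJ)/def2-SVP, 71.6 kcal/mol at ωB97M-V/def2-TZVP: this step's barrier moves by +2.2 kcal/mol between the two. Eight of ten of the 223 steps of its class computed alike show a move between -2.2 kcal/mol and +1.9 kcal/mol, with a median of -0.8 kcal/mol: this step lies over the upper end of that span. Here the allowance outweighs the class's median move, -0.8 kcal/mol; for a next step computed alike expect the barrier at ωB97M-V/def2-TZVP within 2.7 kcal/mol of its barrier at B3LYP-D3(BJ)/def2-SVP plus the class's median: eight of ten or more of the counted steps lay inside. Taken as it is, this step's barrier at B3LYP-D3(BJ)/def2-SVP misses the one at ωB97M-V/def2-TZVP by 2.2 kcal/mol; once the median is added the distance is 3.0 kcal/mol (the sum: 68.6 kcal/mol): outside the allowance; here the barrier at B3LYP-D3(BJ)/def2-SVP taken as it is lies nearer than the sum. The 223 steps counted include this step.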